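On seeing `C1C[NH+:6](CC1)[C@](OCC(F)(F)F)([C@H]1[C@H](C(=O)Nc2cc(ccc2)/C=C/c2scc(C(C)C)n2)OC(C)(C)O1)[O-:9].c1cc[c:10]([nH:7]c1)=[O:2]>>c1(/C=C/c2cc(ccc2)NC(=O)[C@H]2[C@H]([C@@]([N:6]3CCCC3)([OH:9])OCC(F)(F)F)OC(O2)(C)C)scc(n1)C(C)C.c1[c:10]([n:7]ccc1)[OH:2]`, the forecaster thought of the separated charges on adjacent groups. As drawn, the step is a proton relay through 2-pyridone that turns a zwitterionic tetrahedral adduct into the neutral form.

What do the drawn structures fix? In the substrate, N6 carries H6 and a formal positive charge, and O9 carries a formal negative charge. In the pyridone, H7 sits on N7, and O2 is the carbonyl oxygen on C10. Two bonds form, O9-H7 and H6-O2, and two break, N6-H6 and N7-H7.

What barrier comes from that reading? Neutralising those charges in the gas phase should release a great deal of energy. The forecaster reasoned that the alkoxide would be very basic and the ammonium quite acidic. The forecaster concluded that so strong a driving force would leave a low barrier.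

How should the protons stand at the transition state? The forecaster pictured a concerted but asynchronous transfer. The forecaster judged the naked alkoxide to be the strongest driving element. H7 should therefore move to O9 first and leave the pyridone with pyridonate character. That developing negative charge on O2 should then pull H6 from N6. The saddle point should lie early for this second proton, since the step should be strongly downhill. N6-H6 should be stretched only modestly from its normal length. N7-H7 should be clearly longer, with H7 at or beyond the midpoint between N7 and O9.

Now the calculation. A neural network potential named OrbMol v2 yielded both geometries and energies. The zero is the minimum on the reactant side, with gas-phase electronic energy; at the start of the path the molecules form a single complex.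

What energy separates the two sides? The computation yields a reaction energy of -0.8 kcal/mol from start to end of the path, where the products remain together as one complex. At this level, the step is less downhill from the reactant complex to the product complex than the forecaster expected. Between them, the step has a barrier of 6.0 kcal/mol. The blind forecast of 2.5 kcal/mol for the barrier lies 3.5 kcal/mol under the calculated value. One conformer and arrangement of the partners was followed, and a lower one may exist.

What do the two new bonds look like? The transition state has O9-H7 measuring 1.13 Å at the saddle point and an H6-O2 distance of 1.36 Å in the transition state. The product has O9-H7 measuring 1.00 Å at the path's end and an H6-O2 distance of 1.00 Å at the end of the path.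

What do the bond orders add? Bond orders are of Wiberg's kind, from GFN2-xTB. The saddle point has O9-H7 with a bond order of 0.53 at the saddle point and H6-O2 with a bond order of 0.30. The two bonds that break appear there as N6-H6 with a bond order of 0.57 and N7-H7 with a bond order of 0.33. The pyridone's carbon-oxygen bond appears as O2-C10 with a bond order of 1.35.

What remains is the length of each breaking bond. The reactant has N6-H6 of length 1.05 Å at the reactant end, and the saddle point has N6-H6 at 1.17 Å in the transition structure. The forecast of 1.18 Å for N6-H6 is 0.01 Å longer than the calculated value.

On the pyridone ring, the reactant has N7-H7 measuring 1.05 Å in the path's first minimum, and the saddle point has N7-H7 measuring 1.38 Å at the transition state. The guess of 1.40 Å for N7-H7 is 0.02 Å longer than the calculated value. The potential was fitted to ωB97M-V with def2-TZVPD. The energy of the saddle point was lowered by three tenths of a kcal/mol, a shift fitted to DFT on similar steps. Electronic energies include no zero-point energy, while a hydrogen moves in this step.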